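`n1c(-c2c3cc(cnc3[nH]c2)Br)scc1-c1c[nH]c2[c:6]([Cl:4])nccc12.C[NH:5]C`

One bond has to be made and one broken: C6-N5 forms and Cl4-C6 breaks in `n1c(-c2c3cc(cnc3[nH]c2)Br)scc1-c1c[nH]c2[c:6]([Cl:4])nccc12.C[NH:5]C>>[Cl-:4].n1c(csc1-c1c[nH]c2ncc(cc21)Br)-c1c[nH]c2c1ccn[c:6]2[NH+:5](C)C`. In kind, the step is an attack of a neutral amine at a chlorine-bearing heteroaryl carbon. On the left, C6 is a ring carbon bonded to a ring nitrogen and carrying the chlorine, and N5 carries two methyl groups and one hydrogen. On the right, N5 has its two methyl groups, its hydrogen and the new bond to C6, and it bears a positive charge, with chloride as the second product. The bromine on the other end of the substrate is the same on both sides.

As a chemist reading this, I have two plain questions. How large is the barrier? And which figure deserves that name, when one saddle point can be counted in different kinds of energy and from different zeros?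

A figure needs a convention: the measure is gas-phase electronic energy, from the separated molecules, except where stated. Both energies and geometries come from OrbMol v2, a neural network potential. This step has a 24.3 kcal/mol barrier, in electronic energy, above the separated molecules. A single starting conformer stands behind the barrier.

Now the kind of energy. The treatment of low modes after Grimme gives each vibration an entropy between that of a harmonic oscillator and that of a free rotor, closer to the rotor the softer the vibration, while zero-point energy and enthalpy stay harmonic. The barrier counted from the separated molecules rises by 14.1 kcal/mol once free energy (298 K, 1 atm, low modes after Grimme) takes the place of electronic energy. The step then stands at a 38.4 kcal/mol barrier, in free energy, above the isolated molecules.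

What happens when the zero moves away from the separate molecules? The electronic barrier is 6.4 kcal/mol higher from the two partners' complex than from the separated molecules. The step then shows a 30.7 kcal/mol barrier, in electronic energy, above the partners' complex. Its counterpart is a 32.4 kcal/mol barrier, in free energy, above the partners' complex.

Where does the step lead? The computation shows a reaction energy of -19.4 kcal/mol, in electronic energy, from one end of the path to the other, where the products lie together as an ion pair (a count that starts at the reactant complex). The potential was trained to match ωB97M-V with def2-TZVPD. The energy of the saddle point was lowered by three tenths of a kcal/mol, to match DFT on similar steps.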